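`C[N-:7][N+:9]#[C:8]C(F)(F)F.N#C[C:2](C#N)=[CH2:4]>>C[N:7]1[N:9]=[C:8](C(F)(F)F)[C:2](C#N)(C#N)[CH2:4]1`

`CC[C:8]#[N+:9][N-:7]C.N#C[C:2](C#N)=[CH2:4]>>CC[C:8]1=[N:9][N:7](C)[CH2:4][C:2]1(C#N)C#N`

The pair shown is made of two reactions of a single class: from left to right as drawn, a 1,3-dipolar cycloaddition of a nitrile imine to an alkene each time.

The trifluoromethyl member and the ethyl member share the same alkene, in which C2 carries two cyano groups and is double-bonded to the methylene carbon C4. They also share the chain of the nitrile imine: C8 is triply bonded to N9, and N9 is singly bonded to N7, which bears a methyl group. N7 carries a formal negative charge and N9 a formal positive charge. On the left-hand side of each reaction stand these two separate molecules; on the right-hand side stands one molecule with a ring of five atoms, running N7, N9, C8, C2, C4. The right-hand side has two bonds that the left-hand side lacks, C8-C2 and N7-C4. C2-C4 drops to a single bond, C8-N9 is drawn triple on the left-hand side and double on the right-hand side, and the formal charges on N7 and N9 are gone. The one group that is changed is the substituent on C8: a trifluoromethyl group in the trifluoromethyl member, an ethyl group in the ethyl member. On each side it is bonded directly to C8, an atom whose bonds change; on the right-hand side, C8 is the ring atom between N9 and C2.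

One definition serves both members: right-hand side less left-hand side, taken between the separate, relaxed molecules of the two sides; what is compared throughout is the electronic reaction energy in the gas phase; lower means further towards the negative; at 1.0 kcal/mol or less apart, two reaction energies are too close to call; the same structures, those optimised at B3LYP-D3(BJ)/def2-SVP, are used at both levels. At M06-2X/def2-TZVP the trifluoromethyl member shows a reaction energy of -60.2 kcal/mol, the ethyl member one of -63.5 kcal/mol, so that the ethyl member lies 3.3 kcal/mol lower. At ωB97M-V/def2-TZVP, -64.1 kcal/mol is computed as the reaction energy of the trifluoromethyl member, -67.4 kcal/mol as that of the ethyl member: a difference of 3.3 kcal/mol, and the ethyl member lies lower. On paper, the ethyl member's reaction forwards and the trifluoromethyl member's backwards add up to an exchange, whose energy is the ethyl member's reaction energy less the trifluoromethyl member's. Between M06-2X/def2-TZVP and ωB97M-V/def2-TZVP the shifts in reaction energy are -3.9 kcal/mol for the trifluoromethyl member, -3.9 kcal/mol for the ethyl member: the difference stays at -3.3 kcal/mol, the same to the tenth. For 149 pairs from 178 reactions of the class, signs aside, the median is 3.3 kcal/mol for a reaction energy's shift and 0.2 kcal/mol for a difference's change, and 0.5 kcal/mol bounds the change in eight pairs out of ten; ranking is possible at M06-2X/def2-TZVP for 97 pairs: at ωB97M-V/def2-TZVP the ranking comes out the same in 94, opposite in none, too close to call in 3; this pair was itself counted. Looking ahead to the next pair of this class, carry the difference at M06-2X/def2-TZVP over unchanged; eight times out of ten the difference at ωB97M-V/def2-TZVP lies within 0.5 kcal/mol of that; in 94 of the 97 ranked pairs the lower member stays the same; the 0.2 kcal/mol of a difference compares with 3.3 kcal/mol for a reaction energy on its own: at least double; the counts compare one setting with the other and give no verdict on either level. In this pair the difference is the same to the tenth at both settings, within the rule's 0.5 kcal/mol; the ranking is the same both times: the ethyl member lies lower at M06-2X/def2-TZVP and at ωB97M-V/def2-TZVP.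

How often such an estimate holds was counted on some computed cases of the class; for further cases it may hold less often.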